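Study notes on one step. The forecaster could see the structures, the list of changing bonds, the level, the medium and what was asked; it could see no number from the calculation. The drawing in front of it: `c1(OC)c[cH:2][c:8]([cH:5][c:6]1[O:7][C:10](C)([CH:1]=[CH2:11])C)[C@H]1c2ccccc2NC(C1)=O>>C1(=O)C[C@@H]([C:8]2[C@H:5]([C:6](C(=C[CH:2]=2)OC)=[O:7])[CH2:11][CH:1]=[C:10](C)C)c2c(N1)cccc2`

As drawn, the step is the Claisen rearrangement of an allyl aryl ether.

Reading the labels: in the reactant, O7 joins ring carbon C6 to C10, which carries two methyl groups and the vinyl group made of C1 and C11. Ring carbon C5 bears a hydrogen and sits between C6 and C8, and C8 carries the substituent with the fused amide ring. Across the step, C10-O7 breaks and C11-C5 forms. O7-C6 becomes double, C1-C10 becomes a double bond, and C11-C1 turns into a single bond. In the product, C5 is a ring carbon with a hydrogen and the chain, and the six-membered ring is no longer a benzene ring.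

The forecaster reasoned that losing the benzene ring would make the barrier high. It thought the tertiary carbon C10 would weaken the C10-O7 bond. It expected the two methyl groups and the developing alkene to stabilise partial positive charge and radical-like character at C10, and that this would bring the barrier down. The methoxy group was thought to give a modest extra push. The forecaster reasoned that attack at C5 would cost something with the large substituent on neighbouring C8. It expected the two methyl groups to need room in the transition state as well.

For the geometry, the forecaster expected a dissociative transition state. It expected C10-O7 to stretch past what a parent ether would show. The forecaster reasoned that C11-C5 would stay long, since the ring should resist the change and the site next to C8 should be hard to reach.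

Now the energies. The origin of the geometries and energies is OrbMol v2 (a neural network potential). The scale is gas-phase electronic energy, from the minimum at the start of the path.

The calculation puts the step at a barrier of 32.7 kcal/mol; the blind forecast of 31.0 kcal/mol for the barrier was 1.7 kcal/mol too low. Next comes a 5.6 kcal/mol reaction energy between the path's two minima. The barrier is that of one starting conformer.

On to the saddle point. GFN2-xTB supplied the Wiberg bond orders. The two bonds drawn as changing stand at a C11-C5 bond order of 0.33 at the saddle point and a C10-O7 bond order of 0.27. Around the ring, the same picture has a C6-C5 bond order of 1.21, a C5-C8 bond order of 1.23 and a C8-C2 bond order of 1.56. Around the oxygen and the chain, it has an O7-C6 bond order of 1.45, a C1-C10 bond order of 1.40 and a C11-C1 bond order of 1.49.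

Then the distances, the breaking bond to begin with. The reactant has C10-O7 at 1.45 Å at the reactant end of the path, and the saddle point has C10-O7 at 2.11 Å at the saddle point. The guess of 2.40 Å for C10-O7 proved 0.29 Å too long.

Now the forming bond. The product has C11-C5 at 1.57 Å at the product end, and the saddle point has C11-C5 of length 2.17 Å at the saddle. The forecast of 2.50 Å for C11-C5 lay 0.33 Å too long. The potential mimics ωB97M-V with def2-TZVPD. A fit to DFT on like steps lowered the energy of the saddle point by three tenths of a kcal/mol.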